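Let us write the step on the board and look at it: `CC(C)(C)[C:8](=[O:9])[CH-:6][N+:5]#[C:1]C(F)(F)F>>CC(C)(C)[c:8]1[o:9][c:1](C(F)(F)F)[n:5][cH:6]1`. On the left, C1 carries the trifluoromethyl group and is joined to N5 by a triple bond. N5 bears the formal plus charge, and its neighbour C6, a carbon with one hydrogen, bears the formal minus charge. C6 is joined to C8, the carbonyl carbon, and C8 also carries the tert-butyl group and a double bond to O9. So the chain runs from C1 through N5, C6 and C8 to O9.

The step drawn here, read from left to right, is a ring closure of a C-acyl nitrile ylide to an oxazole.

On the right, the same five atoms stand in a ring, and no formal charges are drawn. The one new bond is C1-O9, which closes the ring. With the ring drawn in alternating bonds, C1-N5 drops to a double bond, C8-O9 drops to a single bond and C6-C8 rises to a double bond. The trifluoromethyl group stays on C1, the tert-butyl group stays on C8, and the hydrogen stays on C6.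

How high is the saddle point on the way to that ring? And how far does its height differ from one level to the next? The saddle point and the minima on both sides come from optimisation at B3LYP-D3(BJ)/def2-SVP, and every other level is a single point on those geometries. For the energies, the level is B3LYP-D3(BJ)/def2-SVP in the gas phase, the energies are given in electronic energy and a barrier is counted from the reactant at its lowest located minimum, unless something else is named.

We take the shifts to start with. In electronic energy in the gas phase, the change from B3LYP-D3(BJ)/def2-SVP to M06-2X/def2-TZVP//B3LYP-D3(BJ)/def2-SVP raises the barrier, counted from the reactant at its lowest located minimum, by 2.1 kcal/mol. Now the other single-point level on the board: in electronic energy in the gas phase, the change from B3LYP-D3(BJ)/def2-SVP to ωB97X-D/6-311+G(d,p)//B3LYP-D3(BJ)/def2-SVP moves the barrier, counted from the reactant at its lowest located minimum, by 0.8 kcal/mol: the two values count as about the same.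

The barriers themselves come next. Level after level on the same structures (the saddle point and the minima on both sides, from B3LYP-D3(BJ)/def2-SVP), the barrier in electronic energy above the reactant at its lowest located minimum in the gas phase reads 3.1 kcal/mol at B3LYP-D3(BJ)/def2-SVP, 5.2 kcal/mol at M06-2X/def2-TZVP and 3.9 kcal/mol at ωB97X-D/6-311+G(d,p).

Now the whole step, from the open chain to the ring. The calculation gives a reaction energy of -43.5 kcal/mol between the reactant and the product, each at its lowest located minimum, in electronic energy at B3LYP-D3(BJ)/def2-SVP in the gas phase. With the next single point on the board, we write down a reaction energy of -50.3 kcal/mol between the reactant and the product, each at its lowest located minimum, in electronic energy at M06-2X/def2-TZVP//B3LYP-D3(BJ)/def2-SVP in the gas phase. The remaining entry is a reaction energy of -48.2 kcal/mol between the reactant and the product, each at its lowest located minimum, in electronic energy at ωB97X-D/6-311+G(d,p)//B3LYP-D3(BJ)/def2-SVP in the gas phase.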